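How high is the barrier when this trifluoromethyl ketone meets cyclopropene, and does the number change from one surrounding to another?

Let us begin with the groups around the reacting atoms. In `FC(F)(F)[C:6]([CH:8]=[CH2:2])=[O:4]` the trifluoromethyl group sits on C6, the carbonyl carbon, and O4 is the oxygen double-bonded to C6. The other substituent on C6 is a vinyl group: C8 bears one hydrogen and is joined by a double bond to C2, a methylene end. Read along the chain and you meet O4, C6, C8 and C2: four atoms, two double bonds, and a single bond between C6 and C8. The partner is `C1[CH:3]=[CH:5]1`, a three-membered ring. Its double bond joins C3 and C5, each carrying one hydrogen, and an unlabelled methylene carbon closes the ring.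

Now look across the arrow at `FC(F)(F)[C:6]1=[CH:8][CH2:2][C@@H:3]2C[C@@H:5]2[O:4]1`. C2 is bonded to C3 and O4 is bonded to C5, so a new ring of six atoms closes, running through C2, C3, C5, O4, C6 and C8. Two bonds form, and nothing breaks outright. The three-membered ring stays, and it shares C3 and C5 with the new ring. Both of these atoms are stereocentres as drawn. O4 is now a ring oxygen between C6 and C5. C2 is a ring methylene between C8 and C3. The trifluoromethyl group still stands on C6, and the one double bond left in the product joins C6 and C8.

At the saddle point the reacting atoms form a ring of six atoms, and the transition state is exo. How much energy does it take to get there?

Each number in a solvent rests on single points at the gas-phase geometries, in electronic energy at B3LYP-D3(BJ)/def2-SVP, and is set against the gas phase; the barrier is counted from the complex of the two partners; up to 0.5 kcal/mol counts as about the same. For the step as drawn, the calculation finds a barrier of 11.9 kcal/mol in the gas phase. With the conductor-like model, acetonitrile leaves the barrier unchanged to the tenth of a kcal/mol; toluene leaves it unchanged to the tenth of a kcal/mol: both count as about the same as in the gas phase. With SMD, acetonitrile lowers the barrier by 0.1 kcal/mol; toluene leaves it unchanged to the tenth of a kcal/mol: both count as about the same as in the gas phase. The conductor-like model and SMD lie within 0.5 kcal/mol of each other in the barrier, for each solvent. Charges are IAO charges. The labelled atoms are C2, C8, C6 and O4 of the ketone and C3 and C5 of cyclopropene; at them C2-C3 and O4-C5 form, C6-O4, C2-C8 and C3-C5 each drop to a single bond, and C8-C6 rises to a double bond. At the transition state the labelled atoms bear 0.11 e less charge, signs aside, than at the reactant end of the path. Take 100 steps computed alike whose labelled atoms bear over 0.10 e less charge, signs aside, at the transition state: acetonitrile in the conductor-like model lowers the barrier in 31 of them, leaves it about the same in 37 and raises it in 32; this step is among the 37 with about the same barrier; in SMD acetonitrile leaves this step's barrier about the same.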